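`C1COC([S@@+:4]([CH2-:2])[CH2:7][CH3:9])O1`

I start at the sulfur. S4 carries a formal plus charge and three carbons: C2, C7 and a ring carbon. C2 is a methylene with a formal minus charge, bonded directly to S4. C7 is the methylene of an ethyl group, and C9 is its methyl end, which holds H9. The ring has five atoms, two of them oxygen.

I write the step out: `C1COC([S@@+:4]([CH2-:2])[CH2:7][CH3:9])O1>>C1COC([S:4][CH3:2])O1.[CH2:7]=[CH2:9]`. As drawn, from left to right, this step is an alpha',beta elimination of a free sulfonium ylide over five centres, the ylide carbon taking the beta hydrogen, giving an alkene and a sulfide.

I read the changes off the two sides. H9-C2 forms. H9-C9 breaks. C7-S4 breaks. C9-C7 rises to a double bond. That makes one bond formed and two broken, and the ring stays as drawn.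

Now I list what is open. How high is the saddle point? Which number do I call its height, when one saddle point can be quoted in several ways? And from where do I count?

I fix my convention: what follows is electronic energy at ωB97M-V/def2-TZVP on geometries from B3LYP-D3(BJ)/def2-SVP in the gas phase wherever nothing else is named, with each barrier counted from the reactant at its lowest located minimum. On that footing the step has a 20.8 kcal/mol barrier in electronic energy above the reactant at its lowest located minimum at ωB97M-V/def2-TZVP//B3LYP-D3(BJ)/def2-SVP in the gas phase. With zero-point energy included, I get an 18.6 kcal/mol barrier in electronic energy with zero-point energy above the reactant at its lowest located minimum at ωB97M-V/def2-TZVP//B3LYP-D3(BJ)/def2-SVP in the gas phase. Enthalpy is my next kind, and there I have an 18.1 kcal/mol barrier in enthalpy above the reactant at its lowest located minimum at ωB97M-V/def2-TZVP//B3LYP-D3(BJ)/def2-SVP in the gas phase.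

The quantity I turn to now is the one that enters a rate expression: the reversible work of lifting the molecules to the saddle point at fixed temperature and pressure. In the harmonic treatment I reach an 18.7 kcal/mol barrier in free energy (harmonic, 1 atm) above the reactant at its lowest located minimum at ωB97M-V/def2-TZVP//B3LYP-D3(BJ)/def2-SVP in the gas phase. I treat the low modes after Grimme and get an 18.9 kcal/mol barrier in free energy (low modes after Grimme, 1 atm) above the reactant at its lowest located minimum at ωB97M-V/def2-TZVP//B3LYP-D3(BJ)/def2-SVP in the gas phase.

The standard state is my next switch. In the harmonic treatment I now write an 18.7 kcal/mol barrier in free energy (harmonic, 1 M) above the reactant at its lowest located minimum at ωB97M-V/def2-TZVP//B3LYP-D3(BJ)/def2-SVP in the gas phase. With the Grimme treatment I write an 18.9 kcal/mol barrier in free energy (low modes after Grimme, 1 M) above the reactant at its lowest located minimum at ωB97M-V/def2-TZVP//B3LYP-D3(BJ)/def2-SVP in the gas phase.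

Next I ask where the count begins. My zero so far has been the reactant at its lowest located minimum. The minimum at the reactant end of the path is a starting point of its own. From it I count a 19.1 kcal/mol barrier in electronic energy above the minimum at the reactant end of the path at ωB97M-V/def2-TZVP//B3LYP-D3(BJ)/def2-SVP in the gas phase.

Where does the step lead? The step has a reaction energy of -30.6 kcal/mol in electronic energy between the minima at the two ends of the path at ωB97M-V/def2-TZVP//B3LYP-D3(BJ)/def2-SVP in the gas phase. The path has a reaction energy of -34.1 kcal/mol in electronic energy between the minima at the two ends of the path at B3LYP-D3(BJ)/def2-SVP in the gas phase.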